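How high is the barrier of the copper step drawn here? The drawing comes first, and the answer follows from what it sets out.

`[Cu:4]<-1(<-[CH2:5]=[CH:1]1Cn1c2c(c(SCC3CC3)ncn2)cn1)(<-[P:3](C(C)(C)C)(C(C)(C)C)C(C)(C)C)[B:2]1OCCO1>>[Cu:4]([C@H:1]([CH2:5][B:2]1OCCO1)Cn1ncc2c1ncnc2SCC1CC1)<-[P:3](C(C)(C)C)(C(C)(C)C)C(C)(C)C`

The step is the shift of a boryl group from copper to the end carbon of a bound alkene. At the start Cu4 bears tri-tert-butylphosphine and a boryl group. The boron atom B2 belongs to a dioxaborolane ring, and phosphorus P3 carries the tert-butyl groups. Cu4 also holds the alkene C1-C5 side-on. C5 is the terminal methylene carbon, while C1 carries a methylene group tied to a ring nitrogen of a pyrazole fused to a pyrimidine, and that pyrimidine bears a cyclopropylmethyl thioether at its far end. As the drawing has it, C5-B2 forms while Cu4-B2 and Cu4-C5 break. In the end form, Cu4 sits on C1 as an alkyl copper and keeps its phosphine, C1 is a stereocentre, and C5 carries the boryl ring. The atoms Cu4, B2, C5 and C1 form the moving core, and the fused rings stand apart from it. The drawing set the direction of addition, the calculation did not find it, and the direction with Cu4 on C5 is not told here, and no other reactive group of the molecule was tested.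

The drawing gives connections and leaves the shape open. Does Cu4 let go of B2 by the saddle point, or does it keep that contact? How does Cu4 share its hold between the alkene carbons along the way? How far has C1-C5 stretched from its alkene form at the saddle point? Does the Cu4-P3 contact respond? What length does the new bond reach? How far down does the end form lie?

A neural network potential named OrbMol v2 gave the coordinates and energies; OrbMol v2 aims to copy ωB97M-V/def2-TZVPD, and a small network trained at this level on like steps corrected energies and geometries alike. The complex was computed as a singlet throughout. The other steps of the cycle were not computed.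

The shape comes first. Cu4-B2 runs from 2.04 Å at the start to 2.05 Å at the saddle point. Cu4-C5 goes from 2.06 Å through 1.98 Å at the transition state to 2.93 Å. Cu4-C1 moves from 2.16 Å through 2.03 Å in the transition state to 1.97 Å. C1-C5 is 1.47 Å at the transition state, against 1.38 Å at the start and 1.54 Å at the end. Cu4-P3 goes from 2.30 Å through 2.21 Å at the saddle to 2.23 Å. C5-B2 is 1.56 Å at the end, and the saddle-point length of C5-B2 is left out, as the method fixes it less well.

The energies remain. Gas-phase electronic energy is meant, measured from the starting form. The step passes over a 7.7 kcal/mol barrier. The path began from one starting conformer. The second minimum sits 28.3 kcal/mol below the first.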